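The bonds that form and break in this step all lie around one cobalt centre, where a hydride and an alkene sit together on the same metal: `[CoH:6]<-1(<-[C-]#[O+])(<-[C-:5]#[O+])(<-[P:4](c2ccccc2)(c2ccccc2)c2ccccc2)<-[CH2:2]=[CH:1]1[C@H]1[C@@H](N=C(O1)c1ccccc1)CO>>[Co:6](<-[C-:5]#[O+])(<-[P:4](c1ccccc1)(c1ccccc1)c1ccccc1)([C@H:1]([C@@H]1OC(=N[C@H]1CO)c1ccccc1)[CH3:2])<-[C-]#[O+]`

C2-H6 forms while Co6-H6 and Co6-C2 turn into an agostic contact. What happens here is an insertion of an alkene into a cobalt-hydrogen bond that gives the branched alkyl. At the start Co6 bears triphenylphosphine and two carbon monoxide ligands. The same metal also carries H6 and the alkene C1-C2. C1 bears an oxazoline ring, whose ring carbons carry a phenyl group and a hydroxymethyl group, while C2 is a terminal methylene carbon. In the end structure C1 is attached to Co6 and C2 has become a methyl group. The atoms that move are H6, C1 and C2, while the phosphorus P4 and the carbonyl carbon C5 remain on the metal throughout. Behind coordinates and energies stands OrbMol v2, a neural network potential; OrbMol v2 was fitted to ωB97M-V/def2-TZVPD, and a small network taught at this level on like steps corrected geometries and energies alike. The complex was treated as a singlet at all three points.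

The drawing fixes the connections and leaves the shape open. How does the alkene lie before the transfer begins, and how far has it turned at the transition state? Where does the phosphine stand, and does it keep that place? And once H6 reaches C2, does the metal let go of both atoms? At the start the alkene lies across the line from Co6 to H6, and at the transition state it is still partly turned. At the start P4 stands beside H6 on Co6, and at the end it still stands beside H6. At the end H6 and C2 are held by Co6 in an agostic contact, which the drawing omits.

The distances follow the same atoms through the three points. In the first minimum Co6-H6 is 1.47 Å, at the saddle point 1.48 Å, in the second minimum 1.72 Å, and C2-H6 passes from 1.65 Å in the transition structure to 1.17 Å in the second minimum. At the saddle point Co6-C2 reads 2.09 Å; it is 2.04 Å in the first minimum and 2.19 Å in the second minimum, and the angle Co6-H6-C2 measures 83° at the saddle. At the transition state C1-C2 stands at 1.41 Å; it is 1.40 Å in the first minimum and 1.50 Å in the second minimum, and Co6-C1 runs from 2.05 Å at the saddle point to 1.96 Å in the second minimum. Co6-P4 passes from 2.19 Å through 2.22 Å at the transition state to 2.23 Å, and at the transition state Co6-C5 stands at 1.78 Å; it is 1.81 Å in the first minimum and 1.76 Å in the second minimum.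

The energies complete the walk. Energies are gas-phase electronic energy, counted from the starting minimum. The path crosses a saddle point 10.3 kcal/mol above the start. A single starting conformer stands behind the barrier. The step ends 1.0 kcal/mol above its start. Zero-point energy is missing from the electronic energies, while a hydrogen moves in this step. Forms with the ligands rearranged were not computed, and no other reactive group of the molecule was tried. Just this one step of the cycle was calculated. The drawing fixed which carbon ends on cobalt, and the calculation did not choose it.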